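What sits on the reacting atoms in `COC(=O)C[C:6]([N-:8][N+:5]#[C:7]C)=[O:2]>>COC(=O)C[c:6]1[n:8][n:5][c:7](C)[o:2]1`?

As drawn, from left to right, this step is a ring closure of an N-acyl nitrile imine to a 1,3,4-oxadiazole.

C6 is a carbonyl carbon. It carries O2 through a double bond, N8 through a single bond, and a methylene group. That methylene group joins C6 to a methyl ester, and no bond of the ester changes. At the other end of the chain, C7 carries a methyl group and is otherwise bonded to N5 alone.

Where do the formal charges stand? N8 bears the negative charge and N5 the positive one, and the molecule as a whole is neutral. N8 has no hydrogen: its two neighbours are C6 and N5. N5 is bonded to N8 by a single bond and to C7 by a triple bond. The three atoms C7, N5 and N8 form the nitrile imine unit, and C6 with O2 is the acyl group on its nitrogen end.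

Which atoms are joined? Read along the chain O2, C6, N8, N5, C7: there are five atoms, and O2 and C7 are its two ends. They share no bond in the reactant.

Which bonds change? C7-O2 forms, and no bond breaks. C6-O2 drops to a single bond. N8-C6 rises to a double bond. C7-N5, triple in the reactant, drops to a double bond when the ring is written with localised bonds.

What is new in `COC(=O)C[c:6]1[n:8][n:5][c:7](C)[o:2]1`? It has a five-membered ring holding O2 and both nitrogens, and it has no formal charges. C6 keeps the methylene ester arm and C7 keeps the methyl group.

On geometries from B3LYP-D3(BJ)/def2-SVP throughout: electronic energies in the gas phase, with barriers from the reactant at its lowest located minimum.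

The barrier of this step: 6.8 kcal/mol at B3LYP-D3(BJ)/def2-SVP; 4.8 kcal/mol at ωB97M-V/def2-TZVP; the move, -2.0 kcal/mol.

The 97 steps of its class computed alike show -1.6 kcal/mol in the median for that change, eight of ten between -2.3 kcal/mol and -1.4 kcal/mol: this step lies inside that span.

What to allow for on a next step of this class computed alike: 0.7 kcal/mol around the barrier at B3LYP-D3(BJ)/def2-SVP with the class's median added, as in eight of ten or more of these steps.

This step's own sum, 5.2 kcal/mol, misses its barrier at ωB97M-V/def2-TZVP by 0.4 kcal/mol: within the allowance; taken as it is, the barrier at B3LYP-D3(BJ)/def2-SVP misses that at ωB97M-V/def2-TZVP by 2.0 kcal/mol; this step is itself among the 97 steps counted.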